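One bond has to be made and one broken in `C[C:9](=O)[O:8]/[C:2](C)=[N:3]/c1ccc(C#N)cc1>>C[C:9](=O)[N:3](c1ccc(C#N)cc1)[C:2](C)=[O:8]`. N3-C9 forms. O8-C9 breaks. As drawn, from left to right, this step is a Mumm rearrangement. One molecule goes in and one comes out, and the two are isomers. The reactant is an open chain with O8 as its link: on one side of that oxygen stands C9, the carbonyl carbon of an acetyl group, and on the other stands C2. C2 carries a methyl group and a double bond to N3. N3 carries the aryl group, a benzene ring with the cyano group at the para position, and bears no hydrogen. O8 and N3 are both bonded to C2, so C9 passes between two atoms that share one neighbour. In the same step, C2-O8 rises to a double bond and C2-N3 drops to a single bond. O8 ends as the carbonyl oxygen of a new acetyl group built on C2. The product is an imide: N3 has three carbon partners, namely C2, C9 and the ring carbon of the aryl group. Its two acyl groups are alike as drawn, each an acetyl group on N3, and the labels alone tell C2 from C9. Barriers are heights above the reactant at its lowest located minimum; no structure was relaxed in a solvent model: each such model acts on the gas-phase geometries as they are; barriers are told in electronic energy, at B3LYP-D3(BJ)/def2-SVP. This step has a barrier of 17.2 kcal/mol in a conductor-like polarizable continuum model of acetonitrile and one of 16.3 kcal/mol in the SMD (solvation model based on density) continuum model of acetonitrile, a shift of -0.9 kcal/mol with the change of model. Among the steps counted for the class, 155 in all, eight of ten shifts lie from -0.8 kcal/mol to -0.3 kcal/mol, around a median of -0.5 kcal/mol; this step belongs to those counted and lies below that span. As for a further step of this class, its barrier in the conductor-like model of acetonitrile less 0.5 kcal/mol stands for the one in the SMD model of acetonitrile, plus or minus 0.3 kcal/mol, the span's greatest distance from the median; what the margin covers is the shift's spread among the counted steps, not a model's error; with 0.3 kcal/mol of margin on 0.5 kcal/mol, eight cases of ten share the sign of the shift, while its size runs from -0.8 kcal/mol to -0.3 kcal/mol. Taking this step as the case, 17.2 kcal/mol less 0.5 kcal/mol is 16.7 kcal/mol; the calculation in the SMD model of acetonitrile gives 16.3 kcal/mol, and that leaves 0.4 kcal/mol, outside the margin; without the 0.5 kcal/mol of the rule the gap is 0.9 kcal/mol.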